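Read as drawn, the two reactants share everything around the reacting bonds. In `C[c:1]1[n:2][n:4][n:7](-c2cccc(C3CC3)c2)[n:5]1` and in `C[c:1]1[n:2][n:4][n:7](-c2cccc(OC(F)(F)F)c2)[n:5]1` a tetrazole ring carries a methyl group on C1 and an aryl ring on N7. Both of these atoms lose a bond in the step: C1-N2 breaks, N7-N4 breaks, and N2 and N4 leave as dinitrogen. The whole step, for the cyclopropyl member, is `C[c:1]1[n:2][n:4][n:7](-c2cccc(C3CC3)c2)[n:5]1>>C[C:1]#[N+:5][N-:7]c1cccc(C2CC2)c1.[N:2]#[N:4]`. The one change stands out on the aryl ring, at its meta position: a cyclopropyl group in one member, a trifluoromethoxy group in the other. Neither group sits on an atom that gains or loses a bond, or next to one.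

The forecaster reasoned that a meta group would act on N7 almost purely by induction. The forecaster pictured N7 taking on anionic character at the transition state. It reasoned that the trifluoromethoxy group should stabilise this nitrogen by pulling electron density out of the aryl ring. The cyclopropyl group was expected to push the other way. The forecaster expected a weak effect through a meta carbon and the bond to N7, and it concluded that the two barriers would come out about the same, with the trifluoromethoxy member marginally lower.

Barriers are counted from the minimum at the reactant end of the path; unless something else is named they are given in electronic energy, in the gas phase, at ωB97M-V/def2-TZVP//B3LYP-D3(BJ)/def2-SVP. The blind forecast that the two barriers would come out about the same does not hold: the barrier in electronic energy above the minimum at the reactant end of the path at ωB97M-V/def2-TZVP//B3LYP-D3(BJ)/def2-SVP in the gas phase for the trifluoromethoxy member, 45.5 kcal/mol, is lower than that for the cyclopropyl member, 47.2 kcal/mol. On the size of the gap, the blind forecast of 0.5 kcal/mol for the gap between the two barriers in electronic energy above the minimum at the reactant end of the path at ωB97M-V/def2-TZVP//B3LYP-D3(BJ)/def2-SVP in the gas phase came out 1.2 kcal/mol too small. Counted directly from one member to the other in the calculation, the barrier in electronic energy above the minimum at the reactant end of the path at ωB97M-V/def2-TZVP//B3LYP-D3(BJ)/def2-SVP in the gas phase of the cyclopropyl member lies 1.7 kcal/mol above that of the trifluoromethoxy member.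

What, then, of each member's transition state? The change was made on the ring attached to N7. The bond to ask about next is N7-N4, and with it C1-N2, the other bond that breaks. By bond order is meant the Wiberg bond order in the IAO basis, at B3LYP-D3(BJ)/def2-SVP. The two members are about the same in the C1-N2 distance, the N7-N4 distance, the mean share of their change in bond order that the two breaking bonds have made and the synchronicity, all at the transition state. Along the path, the transition state is late in both members.

Where the step ends, the reaction energy in electronic energy between the minima at the two ends of the path at ωB97M-V/def2-TZVP//B3LYP-D3(BJ)/def2-SVP in the gas phase for the cyclopropyl member, 20.9 kcal/mol, is higher than that for the trifluoromethoxy member, 18.3 kcal/mol.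

Two further barriers allow the reader to see how far the effect hangs on the method. The cyclopropyl reaction shows a barrier for the cyclopropyl member of 39.7 kcal/mol in electronic energy above the minimum at the reactant end of the path at B3LYP-D3(BJ)/def2-SVP in the gas phase. The trifluoromethoxy reaction shows a barrier for the trifluoromethoxy member of 38.1 kcal/mol in electronic energy above the minimum at the reactant end of the path at B3LYP-D3(BJ)/def2-SVP in the gas phase.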